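What has to be made and broken in `C[CH2:4]C.N[NH:2][CH:1]=O>>C[CH:4](C)[CH:1]=O.N[NH2:2]`? C4-C1 forms and H4-N2 forms; C4-H4 breaks and N2-C1 breaks. The drawing tells us what these atoms are. C4 is the central carbon between two methyl groups, and it carries H4. C1 is the formyl carbon, bonded to oxygen and to N2, and N2 carries an amino group. The two molecules trade partners: H4 ends on N2 and C1 ends on C4. At the saddle point the reacting atoms form a ring of four atoms.

That saddle point and the minima on both sides were optimised at B3LYP-D3(BJ)/def2-SVP in the gas phase, and every other level here is a single point on those geometries. A barrier for this step is always a barrier at some level, so a careful reader has to ask. What does each other level do to the number, and in which direction? What does the barrier then come to at each? And what does the reaction energy come to? One convention comes before any number: what follows is electronic energy at B3LYP-D3(BJ)/def2-SVP in the gas phase wherever nothing else is named, with each barrier counted from the separated molecules.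

The shifts have to be known before the barriers. What is the dispersion term worth for this saddle point? In the calculation, at B3LYP-D3(BJ)/def2-SVP, in electronic energy, the D3(BJ) dispersion term lowers the barrier, counted from the separated molecules, by 6.5 kcal/mol. What does a different level with a larger basis set do? Computed for the first of them, in electronic energy in the gas phase, the change from B3LYP-D3(BJ)/def2-SVP to M06-2X/def2-TZVP//B3LYP-D3(BJ)/def2-SVP raises the barrier, counted from the separated molecules, by 3.9 kcal/mol. The remaining single point needs the same check, and there in electronic energy in the gas phase, the change from B3LYP-D3(BJ)/def2-SVP to ωB97M-V/def2-TZVP//B3LYP-D3(BJ)/def2-SVP raises the barrier, counted from the separated molecules, by 4.5 kcal/mol.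

Now the barriers themselves, level by level. The geometry's own level gives this step a barrier in electronic energy above the separated molecules at B3LYP-D3(BJ)/def2-SVP in the gas phase that comes to 74.3 kcal/mol. The single point with the dispersion term left out shows a barrier in electronic energy above the separated molecules at B3LYP/def2-SVP//B3LYP-D3(BJ)/def2-SVP in the gas phase that comes to 80.8 kcal/mol. Next comes a barrier in electronic energy above the separated molecules at M06-2X/def2-TZVP//B3LYP-D3(BJ)/def2-SVP in the gas phase that comes to 78.2 kcal/mol. The remaining single point returns a barrier in electronic energy above the separated molecules at ωB97M-V/def2-TZVP//B3LYP-D3(BJ)/def2-SVP in the gas phase that comes to 78.8 kcal/mol.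

The reaction energy needs the same care, since it too belongs to a level. What separates the two sides of this step? The calculation puts there a 21.6 kcal/mol reaction energy in electronic energy between the separate, relaxed molecules of the two sides at B3LYP-D3(BJ)/def2-SVP in the gas phase. With the dispersion term left out, the step shows a 22.6 kcal/mol reaction energy in electronic energy between the separate, relaxed molecules of the two sides at B3LYP/def2-SVP//B3LYP-D3(BJ)/def2-SVP in the gas phase. Next comes a 17.7 kcal/mol reaction energy in electronic energy between the separate, relaxed molecules of the two sides at M06-2X/def2-TZVP//B3LYP-D3(BJ)/def2-SVP in the gas phase. The remaining single point returns a 17.0 kcal/mol reaction energy in electronic energy between the separate, relaxed molecules of the two sides at ωB97M-V/def2-TZVP//B3LYP-D3(BJ)/def2-SVP in the gas phase.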